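Bonds to make and break, read off the drawing: `CC[C:9](C)=[C:6]=O.C1[CH:8]=[CH:1]1>>CC[C@@:9]1(C)[C:6](=O)[C@@H:8]2C[C@H:1]12`. The step drawn here, read from left to right, is a [2+2] cycloaddition of a ketene with an alkene to a cyclobutanone. C9-C1 and C6-C8 are the two new bonds, and no bond breaks in the drawing. C9-C6 drops to a single bond, and so does C8-C1. On the ketene, C9 carries an ethyl group and a methyl group, and C6 is the central carbon, doubly bonded to C9 and to oxygen. The other molecule is cyclopropene: C1 and C8 are its two alkene carbons, each with one hydrogen, and each bonded to the ring's methylene carbon. In the product C9, C6, C8 and C1 make up a four-membered ring, which shares C8-C1 with the three-membered ring. The drawn product has defined stereocentres at C9, C8 and C1. The zero of every barrier is the separated molecules; no structure was relaxed in a solvent model: each such model acts on the gas-phase geometries as they are; the barriers told here are electronic energies, all at B3LYP-D3(BJ)/def2-SVP. From the gas phase to a conductor-like polarizable continuum model of toluene this step's barrier goes from 14.3 kcal/mol to 12.9 kcal/mol, and the shift is -1.4 kcal/mol. With 79 steps of this class counted, this change of medium moves the barrier by -1.7 kcal/mol in the median; -3.1 kcal/mol to -0.9 kcal/mol covers eight of ten steps; this step is one of the counted; it lies within that span. When a further step of the class is taken up, its barrier in the gas phase less 1.7 kcal/mol stands for the one in the conductor-like model of toluene, in most cases within 1.4 kcal/mol (so far does the span reach from its median); the margin takes up the spread of the shift: how near a continuum model comes to a real solvent is another matter; more than half of the median shift is margin here (1.4 kcal/mol of 1.7 kcal/mol): the direction carries to a further step, the size much less so. On the present step 14.3 kcal/mol less 1.7 kcal/mol comes out at 12.6 kcal/mol, while the conductor-like model of toluene gives 12.9 kcal/mol, a distance of 0.3 kcal/mol, inside the margin; had nothing been taken off, 1.4 kcal/mol would lie between the two.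

How often such an estimate holds was counted on some computed cases of the class; for further cases it may hold less often.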